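I write the reaction down: `C/[CH:1]=[N:8]\[CH:7]=[C:9](/C)C(N)O>>C/[CH:1]=[N+:8]1\[CH-:7][C@:9]1(C)[C@H](N)O`. C9 carries a methyl group and a carbon bearing an amino group and a hydroxy group. C7, its neighbour, carries one hydrogen. N8 is bonded to C7 on one side and to C1 on the other. C1 carries a methyl group and one hydrogen.

Now the changes. C9-N8 is a new bond. C9-C7 drops to a single bond. The product has a ring of three atoms: N8, C7 and C9. It also has two formal charges, plus on N8 and minus on C7.

Next, the calculation. The saddle point and the minima on both sides were optimised at B3LYP-D3(BJ)/def2-SVP. Every other level is a single point on those geometries, and I have two of them: M06-2X/def2-TZVP and ωB97M-V/def2-TZVP. Three questions are open. What does each of these two levels do to the barrier? How high is the saddle point at each level? How far apart do the two ends of the path lie?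

I fix my convention. Unless something else is named, an energy here is an electronic energy at B3LYP-D3(BJ)/def2-SVP in the gas phase, and a barrier is counted from the minimum at the reactant end of the path.

I take the shifts one level at a time. For this closure at C9, set against B3LYP-D3(BJ)/def2-SVP, M06-2X/def2-TZVP//B3LYP-D3(BJ)/def2-SVP raises the barrier, counted from the minimum at the reactant end of the path, by 2.2 kcal/mol, both in electronic energy in the gas phase. For the second single point, set against B3LYP-D3(BJ)/def2-SVP, ωB97M-V/def2-TZVP//B3LYP-D3(BJ)/def2-SVP raises the barrier, counted from the minimum at the reactant end of the path, by 2.8 kcal/mol, both in electronic energy in the gas phase.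

Now the barriers themselves, in the same order of levels. Keeping the structures of the saddle point and of the minima on both sides as B3LYP-D3(BJ)/def2-SVP gave them, the barrier in electronic energy above the minimum at the reactant end of the path in the gas phase is 64.5 kcal/mol at B3LYP-D3(BJ)/def2-SVP, 66.7 kcal/mol at M06-2X/def2-TZVP and 67.3 kcal/mol at ωB97M-V/def2-TZVP.

One question remains. I set the product, with its ring and its two formal charges, against the open chain. The calculation gives a reaction energy in electronic energy between the minima at the two ends of the path at B3LYP-D3(BJ)/def2-SVP in the gas phase that comes to 53.1 kcal/mol. Next I write down a reaction energy in electronic energy between the minima at the two ends of the path at M06-2X/def2-TZVP//B3LYP-D3(BJ)/def2-SVP in the gas phase that comes to 52.7 kcal/mol. I close with a reaction energy in electronic energy between the minima at the two ends of the path at ωB97M-V/def2-TZVP//B3LYP-D3(BJ)/def2-SVP in the gas phase that comes to 55.6 kcal/mol.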